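Take the reaction on the board, `[CH:2](/C=C/C=C/C=C/c1[nH]ccc1)=[CH:7]\C(c1ccccc1)=O.[CH:8]1=[CH:6][CH:5]=[CH:9]C1>>c1c(cccc1)C(=O)[C@H:7]1[C@H:9]2C[C@H:8]([CH:6]=[CH:5]2)[C@@H:2]1/C=C/C=C/C=C/c1ccc[nH]1`, and begin with the forecaster's first thought. The forecaster thought at once of the cyclopentadiene as the four-carbon partner. C2-C8 and C7-C9 should form in a single step with no intermediate, though not at one pace. The forecaster had the drawings, the changing bonds, the method and what was asked, and no number.

Read the drawing with me. C7 carries the benzoyl group, and C2 carries the chain that runs on to the pyrrole ring. C8 and C9 are the two outer carbons of the diene. Two bonds form, C2-C8 and C7-C9.

Which of them should be shorter at the transition state? The forecaster reasoned that the benzoyl group on C7 would withdraw electron density and make C2 the electrophilic end of the alkene. Electron flow from the diene should go into C2, with charge building on C7 and the carbonyl oxygen. You would then expect a shorter C2-C8 and a longer C7-C9.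

How uneven should the two be? The forecaster argued against an extreme gap. The long conjugated chain on C2 would hinder its approach. The carbonyl should stabilise C7. Delocalization through the polyene should reduce the polarization at C2. The pyrrole donor should push electron density along the chain and weaken the electrophilic character of C2.

And the barrier? The forecaster thought the cyclopentadiene highly reactive. It reasoned that a plain enone would react readily. It pictured this alkene as part of an extended push-pull system and expected much of that conjugation to be lost on pyramidalizing C2 and C7. The donor should also weaken the ketone as an acceptor and raise the barrier.

Now turn to the calculation.

The drawing shows a Diels-Alder reaction.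

The energies and structures are those of the neural network potential OrbMol v2. The potential mimics ωB97M-V with def2-TZVPD. Energies and geometries both include a correction from a small network taught on like steps at the potential's target DFT level.

Energies are gas-phase electronic energy, measured from the two partners' complex.

How high is the climb? The calculation yields an activation barrier of 19.5 kcal/mol. The blind guess of 20.0 kcal/mol for the barrier turned out 0.5 kcal/mol too high. One arrangement and conformer of the partners was followed, and a lower one may exist.

What lies beyond the barrier? Next comes an energy change of -18.9 kcal/mol, between the minima at either end. Your yardstick for the new bonds stands in the product, with C2-C8 of length 1.57 Å at the product end of the path and C7-C9 measuring 1.57 Å at the end of the path.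

Now look inside the transition state. The charges and the Wiberg bond orders were computed with GFN2-xTB. The new bonds appear as C2-C8 with a bond order of 0.34 at the transition state and C7-C9 with a bond order of 0.28. In the alkene of the substrate you find C7-C2 with a bond order of 1.38. The cyclopentadiene ring has C8-C6 with a bond order of 1.43, C6-C5 with a bond order of 1.41 and C5-C9 with a bond order of 1.47.

What about the distances? The saddle point has a C2-C8 separation of 2.12 Å. The guess of 2.15 Å for C2-C8 proved 0.03 Å too long. Then comes C7-C9 measuring 2.28 Å in the transition state. The guess of 2.40 Å for C7-C9 turned out 0.12 Å too long. The carbonyl group on the alkene lies away from the diene (exo), and the other approach is not told here.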